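Two bonds have to break in `CCC[C:5]1=[CH:3][CH2:7][S:1](=O)(=O)[C:8]1(C)C>>CCC[C:5]([CH:3]=[CH2:7])=[C:8](C)C.O=[S:1]=O`: C7-S1 and C8-S1. The step drawn here, read from left to right, is a cheletropic loss of sulfur dioxide from a 3-sulfolene to a diene.

The reactant is a five-membered ring. Going round it: S1, C7, C3, C5, C8, and back to S1. S1 carries two oxygens and leaves as `O=S=O`. C7 is a methylene carbon with two hydrogens, C3 has one hydrogen, C5 carries the propyl chain, and C8 carries two methyl groups. So the two carbons bound to sulfur differ: one has two hydrogens, the other two methyl groups. The carbon frame has to reorganise too. In the drawing, C3-C5 drops to a single bond, while C7-C3 and C5-C8 rise to double bonds, giving `C=CC(CCC)=C(C)C`.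

Open questions for myself: how long are C7-S1 and C8-S1 at the transition state? How far has each gone by then, and what has the carbon frame done meanwhile? Where on the path does that point lie, how high is it, and where does the step end?

At the start of the path the calculation has C7-S1 measuring 1.83 Å at the reactant end of the path and C8-S1 measuring 1.88 Å. The optimised saddle point shows C7-S1 at 2.42 Å and C8-S1 at 2.26 Å at the transition state.

Now for how far the bonds have gone. Note on terms: by bond order is meant the Wiberg bond order in the IAO basis, by charge the IAO charge, at B3LYP-D3(BJ)/def2-SVP. In those terms, the bond order of C8-S1 at the transition state, 0.36, is larger than that of C7-S1, 0.29. C7-S1 has covered 62% of the way to its product bond order at the transition state, and C8-S1 has covered 52% of the way to its product bond order. The carbon frame at that same point has C7-C3 with a bond order of 1.42, C5-C8 with a bond order of 1.26 and C3-C5 with a bond order of 1.47.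

Where does charge go along the way? In the calculation, sulfur pairs a charge of 1.88 e on S1 at the reactant end of the path with a charge of 1.48 e on S1 at the transition state. The methylene carbon pairs a charge of -0.44 e on C7 at the reactant end of the path with a charge of -0.31 e on C7 at the transition state.

Placing that point on the path: the transition state is central, and the path has a single stage.

For the energies, unless the sentence names something else, read every energy as electronic energy at ωB97M-V/def2-TZVP on geometries from B3LYP-D3(BJ)/def2-SVP in the gas phase and every barrier as measured from the reactant at its lowest located minimum. The climb to the saddle point comes out as a barrier of 37.0 kcal/mol at ωB97M-V/def2-TZVP//B3LYP-D3(BJ)/def2-SVP in the gas phase, in electronic energy, above the reactant at its lowest located minimum. The step closes with a 21.4 kcal/mol reaction energy at ωB97M-V/def2-TZVP//B3LYP-D3(BJ)/def2-SVP in the gas phase, in electronic energy, between the separate, relaxed molecules of the two sides.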